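The question is what happens in the step `CO[B:4](OC)[CH2:8][C:7]#[CH:3].COC[CH:6]=[O:5]>>COC[C@@H:6]([CH:3]=[C:7]=[CH2:8])[O:5][B:4](OC)OC`, how high its barrier is, and what its transition state looks like.

The forecaster could see the structures, the bonds that change, the level, the medium and what was asked; it could see no number of the calculation. The step drawn here, read from left to right, is a propargylboration of an aldehyde, in which the far end of the triple bond takes the carbonyl carbon over a ring of six. Partner A is `[CH:3]#[C:7][CH2:8][B:4](OC)OC`, which bears C3, B4, C7 and C8, and partner B is `COC[CH:6]=[O:5]`, which bears O5 and C6. In partner A, B4 carries two methoxy groups and the methylene carbon C8, and C8 is joined to C7, whose triple bond runs to the terminal carbon C3. In partner B, C6 is the aldehyde carbon, double-bonded to O5 and bearing a methoxymethyl group. As drawn, C3-C6 forms, B4-O5 forms and C8-B4 breaks. C7-C8 rises to a double bond, O5-C6 drops to a single bond, and the triple bond C3-C7 becomes a double bond, so C3, C7 and C8 end as an allene. B4 ends bound to three oxygen atoms. The ring of six is made up of B4, O5, C6, C3, C7 and C8.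

From these structures the forecaster reasoned that B4 would act as a Lewis acid on O5 while C3 would attack C6. It expected the methoxy groups on boron to donate electron density into the empty orbital on B4 and to keep the barrier from being very low. The methoxymethyl group should make C6 slightly more electrophilic. The forecaster expected a further cost because C3 would have to bend out of linearity during its attack. It guessed a barrier from these considerations. The forecaster reasoned that the boron-oxygen contact should be advanced but incomplete at the transition state. It expected the bond from boron to C8 to be only beginning to stretch, since boron would give up that carbon only while taking up the oxygen. It concluded that the transition state would be central.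

What does the calculation find? The path runs in one stage. Its transition state has a single imaginary frequency of 269i cm-1.

How high is the climb? What follows is electronic energy at ωB97M-V/def2-TZVP on geometries from B3LYP-D3(BJ)/def2-SVP in the gas phase wherever nothing else is named, with each barrier counted from the separated molecules. Across the whole step the calculation has a reaction energy in electronic energy between the separate, relaxed molecules of the two sides at ωB97M-V/def2-TZVP//B3LYP-D3(BJ)/def2-SVP in the gas phase that comes to -46.6 kcal/mol. The climb to the transition state comes out as a 5.1 kcal/mol barrier in electronic energy above the separated molecules at ωB97M-V/def2-TZVP//B3LYP-D3(BJ)/def2-SVP in the gas phase. The blind forecast of 19.5 kcal/mol for the barrier in electronic energy above the separated molecules at ωB97M-V/def2-TZVP//B3LYP-D3(BJ)/def2-SVP in the gas phase lies 14.4 kcal/mol over the calculated value.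

What goes into that figure? The electronic distortion energy of partner A at B3LYP-D3(BJ)/def2-SVP in the gas phase, 35.8 kcal/mol, is larger than that of partner B, 9.7 kcal/mol. Against that cost stands an electronic interaction energy of -45.3 kcal/mol between the two distorted partners at the transition state at B3LYP-D3(BJ)/def2-SVP in the gas phase.

The geometry comes next. On the forming bond to oxygen, the path ends with B4-O5 measuring 1.37 Å at the product end of the path; the saddle point has B4-O5 measuring 1.59 Å at the transition state. The forecast of 1.65 Å for B4-O5 is 0.06 Å longer than the calculated value and counts as a hit. The bond from boron to carbon starts out with C8-B4 measuring 1.60 Å at the reactant end of the path, and the saddle point has C8-B4 measuring 1.73 Å at the transition state. The forecast of 1.72 Å for C8-B4 is 0.01 Å shorter than the calculated value and counts as a hit. For the new carbon-carbon bond the optimised structure has C3-C6 measuring 2.24 Å, and the path closes with C3-C6 measuring 1.51 Å at the product end of the path.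

How is the electron density shared out, and how far has each bond come? Charges are IAO charges and bond orders are Wiberg bond orders in the IAO basis, at B3LYP-D3(BJ)/def2-SVP. Partner A has taken up 0.10 e of charge at the transition state, and partner B has given up 0.10 e of charge at the transition state. On the carbonyl oxygen the calculation has O5 with a charge of -0.39 e at the reactant end of the path and O5 with a charge of -0.33 e at the transition state. The carbonyl carbon shows C6 with a charge of 0.27 e at the reactant end of the path and C6 with a charge of 0.22 e at the transition state.

Among the bonds drawn as forming, the bond order of C3-C6 at the transition state, 0.27, is smaller than that of B4-O5, 0.65. The breaking bond has a bond order of 0.69 for C8-B4 at the transition state. The remaining bonds of the ring show a bond order of 1.22 for C7-C8, a bond order of 2.52 for C3-C7 and a bond order of 1.45 for O5-C6. In the motion across the saddle point, C3-C6 makes up 82% of the stretching of the three forming and breaking bonds in the imaginary mode. B4-O5 makes up 10% of the stretching of the three forming and breaking bonds in the imaginary mode, and C8-B4 makes up 8% of the stretching of the three forming and breaking bonds in the imaginary mode. At the transition state, C3-C6 is less advanced than B4-O5, and at the transition state, B4-O5 is further along than C8-B4. Along the path B4-O5 changes before C8-B4. C3-C6 stands at 26% of its change in bond order at the transition state, B4-O5 stands at 58% of its change in bond order, and C8-B4 stands at 25% of its change in bond order. The three forming and breaking bonds have made 36% of their change in bond order on average. The blind forecast that the transition state would be central does not hold: this is an early transition state.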